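`COC(=O)[N-:2]/[N+:4](C)=[N:6]/C.CS[C:3]#[CH:1]>>COC(=O)[N:2]1[N:4](C)[N:6](C)[CH:1]=[C:3]1SC`

`C/[N:6]=[N+:4](\C)[N-:2]C(=O)C(F)(F)F.CS[C:3]#[CH:1]>>CS[C:3]1=[CH:1][N:6](C)[N:4](C)[N:2]1C(=O)C(F)(F)F`

The pair shown is made of two reactions of a single class: from left to right as drawn, a 1,3-dipolar cycloaddition of an azimine to an alkyne each time.

The methoxycarbonyl member and the trifluoroacetyl member share the alkyne and the three-nitrogen chain of the azimine. On the left-hand side of each stand two separate molecules. In the alkyne, C1 carries a hydrogen and C3 a methylsulfanyl group, with a triple bond between these two carbons. In the azimine, N4 lies between N2 and N6 and bears a formal positive charge and a methyl group; N6 bears a methyl group and is doubly bonded to N4; N2 bears a formal negative charge. On the right-hand side of each stands one molecule, with a five-membered ring of N2, N4, N6, C1 and C3. Two bonds are new there: N6-C1 and N2-C3. No bond between two atoms is gone. C1-C3 is a double bond on the right-hand side, N6-N4 drops to a single bond, and the formal charges on N2 and N4 are absent. The one group that is changed sits on N2: a methoxycarbonyl group in the methoxycarbonyl member, a trifluoroacetyl group in the trifluoroacetyl member. N2 is itself an atom whose bonds change, and the group stands directly on it on both sides. On the left-hand side, N2 is the end nitrogen of the chain. On the right-hand side, N2 is a ring nitrogen between N4 and C3, and the group lies outside the ring.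

Lower means further towards the negative; at 1.0 kcal/mol or less apart, two reaction energies are too close to call; either member's reaction energy is a difference between the separate, relaxed molecules of the two sides: right-hand side less left-hand side; reactants and products keep the structures optimised at B3LYP-D3(BJ)/def2-SVP, at whichever level their energy is computed; only the level changes; the reaction energies stay electronic and in the gas phase.

Taken at M06-2X/def2-TZVP, the reaction energy is -59.5 kcal/mol in the methoxycarbonyl member's case and -57.7 kcal/mol in the trifluoroacetyl member's; the difference comes to 1.8 kcal/mol, and the lower value belongs to the methoxycarbonyl member.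

At ωB97M-V/def2-TZVP the reaction energy of the methoxycarbonyl member is -62.3 kcal/mol and that of the trifluoroacetyl member -60.6 kcal/mol: the methoxycarbonyl member is lower in reaction energy by 1.7 kcal/mol.

Subtracting the methoxycarbonyl member's reaction energy from the trifluoroacetyl member's gives the energy of a formal exchange: the trifluoroacetyl member's reaction forwards, the methoxycarbonyl member's backwards.

Putting ωB97M-V/def2-TZVP in place of M06-2X/def2-TZVP shifts the methoxycarbonyl member's reaction energy by -2.8 kcal/mol and the trifluoroacetyl member's by -2.9 kcal/mol; with its sign, the difference is +1.8 kcal/mol before and +1.7 kcal/mol after the change, 0.1 kcal/mol apart.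

For 570 pairs from 377 reactions of the class, one reaction energy shifts by 2.8 kcal/mol and a pair's difference by 0.3 kcal/mol (median sizes); in eight pairs out of ten the difference changes by 0.7 kcal/mol at most; a lower member can be named at M06-2X/def2-TZVP in 473 pairs: at ωB97M-V/def2-TZVP the same member is lower in 444, the other in none, and the call is too close in 29; that count includes this pair.

Looking ahead to the next pair of this class, take the difference at ωB97M-V/def2-TZVP to be its value at M06-2X/def2-TZVP: within 0.7 kcal/mol of that value eight times out of ten; in 444 of the 473 ranked pairs the lower member stays the same; single reaction energies are shifted at least twice as much, 2.8 kcal/mol against 0.3 kcal/mol in the median; agreement between the two settings is counted; the accuracy of either level is a separate matter.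

For this pair the rule is off by 0.1 kcal/mol, a miss within the 0.7 kcal/mol that covers eight pairs in ten; the methoxycarbonyl member stays the lower member, at M06-2X/def2-TZVP and at ωB97M-V/def2-TZVP.

How often such an estimate holds was counted on some computed cases of the class; for further cases it may hold less often.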